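`FC(F)(F)[C:1]([O:4][CH2:7][CH:3]=[CH2:5])=[S:8]`

A trifluoromethyl group sits on C1 of the reactant `FC(F)(F)[C:1]([O:4][CH2:7][CH:3]=[CH2:5])=[S:8]`, and the same carbon bears a double bond to S8 and a single bond to O4. O4 bears an allyl group through its methylene carbon C7. C7 is joined to the methine carbon C3, and C3 is double-bonded to the terminal methylene carbon C5.

What does the step make of this ester, whose allyl group stands on oxygen? The product is `FC(F)(F)[C:1](=[O:4])[S:8][CH2:5][CH:3]=[CH2:7]`, an ester whose allyl group stands on sulfur.

The step drawn here, read from left to right, is a concerted [3,3] rearrangement of an O-allylic thiono compound to the S-allylic thiolo compound.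

Which bonds change? S8-C5 forms and O4-C7 breaks. C1-O4 rises to a double bond, and S8-C1 drops to a single bond. C7-C3 rises to a double bond, and C3-C5 drops to a single bond. C5 is now the methylene carbon on sulfur, and C7 is the terminal methylene carbon of the new alkene.

What shape do the reacting atoms take at the saddle point? S8, C1, O4, C7, C3 and C5 form a ring of six atoms, a chair.

On geometries from B3LYP-D3(BJ)/def2-SVP throughout: electronic energies in the gas phase, with barriers from the reactant at its lowest located minimum.

From B3LYP-D3(BJ)/def2-SVP to B3LYP-D3(BJ)/def2-TZVP this step's barrier goes from 24.7 kcal/mol to 23.9 kcal/mol: by -0.8 kcal/mol.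

The 201 steps of its class computed alike show -1.4 kcal/mol in the median for that change, eight of ten between -2.1 kcal/mol and -0.8 kcal/mol: this step lies at the upper edge of that span.

For a next step of this class computed alike, add the class's median to its barrier at B3LYP-D3(BJ)/def2-SVP and allow 0.7 kcal/mol either way for the barrier at B3LYP-D3(BJ)/def2-TZVP: eight of ten or more of the counted steps lay inside.

Taken as it is, this step's barrier at B3LYP-D3(BJ)/def2-SVP misses the one at B3LYP-D3(BJ)/def2-TZVP by 0.8 kcal/mol; the sum with the median, 23.3 kcal/mol, is 0.6 kcal/mol off, within the allowance.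

This step is itself among the 201 steps counted.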